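`Cl[C:8]1=[CH:4][C@@H:6](c2ccccc2)[N:9]=[N:5][CH2:2]1>>Cl[C:8](/[CH:4]=[CH:6]/c1ccccc1)=[CH2:2].[N:9]#[N:5]`

`O=C[C:8]1=[CH:4][C@H:6](c2ccccc2)[N:9]=[N:5][CH2:2]1>>O=C[C:8](/[CH:4]=[CH:6]/c1ccccc1)=[CH2:2].[N:9]#[N:5]`

Read from left to right, both reactions drawn here are of one class: each is a retro-Diels-Alder loss of dinitrogen from a 3,6-dihydropyridazine to a diene.

Both reactions start from the same kind of six-membered ring, and the same atoms do the work in each. The ring runs C2, N5, N9, C6, C4, C8 and back to C2. N5 and N9 are joined by a double bond, and so are C4 and C8; C2 is a methylene carbon, and C6 carries one hydrogen and a phenyl group.

In the chloro member and the formyl member alike, two bonds break: C6-N9 and C2-N5. No new link between atoms forms; the rest is bond shifting. N5-N9, drawn double, leaves as the triple bond of dinitrogen. C6-C4 rises to a double bond, C8-C2 rises to a double bond, and C4-C8 drops to a single bond.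

The one thing that differs is the group on C8: a chlorine atom in the chloro member, a formyl group in the formyl member. C8 keeps its three neighbours. It stands directly next to C2, one of the two carbons that lets go of nitrogen, and two bonds from C6, the other one, through C4. Each member gives dinitrogen and an open-chain diene with a methylene end at C2, the changed group on C8 and the phenyl group on C6.

One set of geometries, from the gas phase, serves both media; no lower barrier is named where the two lie within 1.0 kcal/mol; the numbers compared are electronic energies at B3LYP-D3(BJ)/def2-SVP; the zero of both barriers is the reactant at its lowest located minimum.

The barriers in the gas phase are 7.1 kcal/mol for the chloro member and 4.4 kcal/mol for the formyl member; the formyl member's is the lower by 2.7 kcal/mol.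

In a conductor-like polarizable continuum model of acetonitrile the calculation gives 7.5 kcal/mol for the chloro member and 5.0 kcal/mol for the formyl member: the two lie 2.5 kcal/mol apart, and the formyl member has the lower barrier.

With the change of medium the chloro member's barrier moves by +0.4 kcal/mol and the formyl member's by +0.6 kcal/mol; with its sign, as the formyl member's barrier less the chloro member's, the gap reads -2.7 kcal/mol and then -2.5 kcal/mol: a move of 0.2 kcal/mol.

Across 315 counted pairs of 253 reactions in this class, the median size of a barrier's move is 1.9 kcal/mol, that of a gap's move 0.4 kcal/mol; 0.8 kcal/mol or less is the move of eight gaps in ten; of the 144 pairs whose gap is called in the gas phase, the order in the conductor-like model of acetonitrile is the same in 124, the reverse in 1 and too close to call in 19; this pair is among those counted.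

Turning to a further pair of the class, the gap in the conductor-like model of acetonitrile is estimated as the gap in the gas phase, plus or minus 0.8 kcal/mol in eight cases of ten; a single barrier is another matter: its median move, 1.9 kcal/mol, is at least twice the gap's, 0.4 kcal/mol; these numbers leave aside how near the continuum model comes to the truth.

With 0.2 kcal/mol, the move of this pair's gap lies within the allowance of 0.8 kcal/mol; the pair's order holds: the formyl member has the lower barrier in the gas phase and in the conductor-like model of acetonitrile.

How often such an estimate holds was counted on some computed cases of the class; for further cases it may hold less often.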